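Take the step `Brc1ccc([C:7]([CH2:2][O:9][CH:1]=[CH2:8])=[CH2:4])cc1>>Brc1ccc([C:7](=[CH2:2])[CH2:4][CH2:8][CH:1]=[O:9])cc1`. What sits on the reacting atoms? C7 carries a para-bromophenyl group, and it is the one reacting atom with a substituent from outside the reacting chain. C2 and C4 flank it: C2 is a methylene group bonded to O9, and C4 is a methylene end joined to C7 by a double bond. On the far side of O9, C1 bears one hydrogen and is double-bonded to C8, a second methylene end.

The step drawn here, read from left to right, is a Claisen-type [3,3]-sigmatropic rearrangement of an allyl vinyl or allyl aryl ether, sulfide or amine.

What is the reactant, then? It is an ether, with O9 linking the vinyl group of C1 and C8 to the allyl unit of C2, C7 and C4. What is the product? It is an aldehyde, with C1 as the carbonyl carbon. Which bonds change? C8-C4 forms and O9-C2 breaks. C1-O9 rises to a double bond, and C2-C7 rises to a double bond. C8-C1 drops to a single bond, and C7-C4 drops to a single bond. At the saddle point, the reacting atoms form a ring of six atoms, in a chair.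

All barriers rest on electronic energies from B3LYP-D3(BJ)/def2-SVP; the geometries are those optimised in the gas phase, and a solvent model enters by single-point energies on them; barriers are heights above the reactant at its lowest located minimum. In the gas phase this step's barrier is 28.2 kcal/mol; in a conductor-like polarizable continuum model of toluene it is 27.2 kcal/mol: the change of medium shifts the barrier by -1.0 kcal/mol. Among the steps counted for the class, 2,229 in all, this change of medium moves the barrier by -0.6 kcal/mol in the median; -1.1 kcal/mol to -0.1 kcal/mol covers eight of ten steps; this step belongs to those counted and lies within that span. Turning to a further step of this class, its barrier in the gas phase less 0.6 kcal/mol stands for the one in the conductor-like model of toluene, the margin being 0.5 kcal/mol, the farthest that the span runs from its median; the margin tells how well the one medium's barrier can stand in for the other's, nothing on the continuum model's accuracy; the margin of this class is larger than half of its median shift (0.5 kcal/mol against 0.6 kcal/mol): in eight of ten counted steps the barrier shifts the same way, by -1.1 kcal/mol at one end and -0.1 kcal/mol at the other. This step's barrier by the rule is 28.2 kcal/mol less 0.6 kcal/mol, which is 27.6 kcal/mol; in the conductor-like model of toluene the calculation finds 27.2 kcal/mol, and that leaves 0.4 kcal/mol, inside the margin; without the 0.6 kcal/mol of the rule the gap is 1.0 kcal/mol.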